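In the reaction `c1cc(ccc1/N=N/c1c[c:4]c(OC[CH:8]=[CH2:7])c(C)c1)S(=O)(=O)Nc1ccccn1>>O1c2[c:4](cc(/N=N/c3ccc(cc3)S(=O)(=O)Nc3ccccn3)cc2C)[CH2:7][CH:8]C1`, how close do C4 and C7 stand at the saddle point, and what does reaching it cost?

The drawing shows a closure of a six-membered ring by an aryl radical on an allyl group.

C4 is the ring carbon that carries the open valence. One neighbour of C4 bears the oxygen of the allyl ether, and the other neighbour bears a hydrogen. The methyl group stands on the carbon beyond the oxygen-bearing one, and the azo group links the ring to the second arene, which carries the sulfonamide and its pyridine ring. The oxygen is joined through a methylene group to C8, and C8 is double-bonded to the terminal carbon C7. One bond forms, C7-C4, and no drawn bond breaks. C7-C8 drops to a single bond, and in the product C8 carries the open valence inside the new ring.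

How long is the forming bond at the transition state, and what does the alkene bond look like there? The transition state shows C7-C4 measuring 2.31 Å at the saddle and C7-C8 at 1.34 Å at the saddle point. For comparison, the alkene bond appears as C7-C8 at 1.32 Å at the reactant end of the path. The opposite side of the step has a C7-C8 length of 1.48 Å at the product end of the path and C7-C4 at 1.51 Å in the path's last minimum.

The origin of both geometries and energies is the neural network potential OrbMol v2. For the energies, values are gas-phase free energy (low modes after Grimme, 1 atm and 298 K), measured from the reactant-side minimum. How high is the climb to this saddle point? The calculation yields a barrier that comes to 9.1 kcal/mol. And where does the step finish? It carries a -36.1 kcal/mol reaction energy between the path's two minima. The path began from a single starting conformer. The potential was built to copy ωB97M-V with def2-TZVPD.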